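`Cl[C:8]#[N+:1][N-:9]c1ccccc1.COC(OC)[C:5]#[CH:3]`

As drawn, `Cl[C:8]#[N+:1][N-:9]c1ccccc1` carries a chlorine on C8 and a phenyl ring on N9, and its partner is a terminal alkyne with a hydrogen on C3 and the varied group on C5. In the dimethoxymethyl member that partner is `C#CC(OC)OC`, and in the 3-cyanophenyl member it is `C#Cc1cccc(C#N)c1`. The two steps are written `Cl[C:8]#[N+:1][N-:9]c1ccccc1.COC(OC)[C:5]#[CH:3]>>COC(OC)[c:5]1[c:8](Cl)[n:1][n:9](-c2ccccc2)[cH:3]1` and `Cl[C:8]#[N+:1][N-:9]c1ccccc1.N#Cc1cccc([C:5]#[CH:3])c1>>N#Cc1cccc(-[c:5]2[c:8](Cl)[n:1][n:9](-c3ccccc3)[cH:3]2)c1`. Two bonds form, C8-C5 and N9-C3, and the drawn product has a ring of five atoms: C5, C8, N1, N9 and C3. The chlorine stays on C8, the phenyl ring stays on N9, and C3 keeps its hydrogen. The one change sits on C5, an atom that gains a bond.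

The forecaster reasoned that conjugation of the triple bond with the ring should help the 3-cyanophenyl member. It reasoned that the meta cyano group would weaken this help in part. The dimethoxymethyl group was thought to offer only a saturated carbon with no conjugation to the triple bond, and its two oxygens were expected to draw electron density away. The forecaster concluded that the 3-cyanophenyl member should have the lower barrier, and that the cyano group would trim the gap.

Energies are given in electronic energy at ωB97M-V/def2-TZVP//B3LYP-D3(BJ)/def2-SVP in the gas phase, unless something else is named, and a barrier is counted from the separated molecules. The blind forecast that the 3-cyanophenyl member would have the lower barrier does not hold: the barrier in electronic energy above the separated molecules at ωB97M-V/def2-TZVP//B3LYP-D3(BJ)/def2-SVP in the gas phase for the dimethoxymethyl member, 3.6 kcal/mol, is lower than that for the 3-cyanophenyl member, 4.8 kcal/mol. On the size of the separation, the blind forecast of 2.5 kcal/mol for the gap by which the 3-cyanophenyl member would lie below the other, both barriers taken in electronic energy above the separated molecules at ωB97M-V/def2-TZVP//B3LYP-D3(BJ)/def2-SVP in the gas phase, came out 3.7 kcal/mol too large. Set side by side, the barrier in electronic energy above the separated molecules at ωB97M-V/def2-TZVP//B3LYP-D3(BJ)/def2-SVP in the gas phase of the 3-cyanophenyl member lies 1.2 kcal/mol above that of the dimethoxymethyl member.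

Bond orders are Wiberg bond orders in the IAO basis and charges are IAO charges, at B3LYP-D3(BJ)/def2-SVP. How far has each bond come at each transition state? The varied group stands on C5. The bond to ask about is C8-C5, then N9-C3. At the transition state of the dimethoxymethyl member, C8-C5 and N9-C3 are about equally far along, and C8-C5 and N9-C3 are about equally far along at the transition state of the 3-cyanophenyl member. As for the place on the path, the transition state is early in both members. For the two forming bonds and the four atoms that carry them, the two members are about the same in the share of its change in bond order that C8-C5 has made, the share of its change in bond order that N9-C3 has made, the charge on C8, the charge on N9, the charge on C5 and the charge on C3, all at the transition state.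

Each step ends in the closed ring, and the reaction energy in electronic energy between the separate, relaxed molecules of the two sides at ωB97M-V/def2-TZVP//B3LYP-D3(BJ)/def2-SVP in the gas phase for the 3-cyanophenyl member, -116.6 kcal/mol, is higher than that for the dimethoxymethyl member, -119.0 kcal/mol. Last, the barrier in electronic energy above the separated molecules at B3LYP-D3(BJ)/def2-SVP in the gas phase for the dimethoxymethyl member, -0.6 kcal/mol, is lower than that for the 3-cyanophenyl member, 1.1 kcal/mol.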